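`CC(=O)OC[C@@H:7](C)[C:4](=O)[N:1]=[N+:6]=[N-:5]`

Read as drawn, the case centres on C7, a stereocentre that carries a hydrogen, a methyl group and a methylene group whose oxygen holds an acetate ester. The remaining bond at C7 runs to C4, the carbonyl carbon of an acyl azide. C4 is bonded in turn to N1, the inner nitrogen of the azide chain. Beyond N1 stand N6, with the formal positive charge, and N5, with the formal negative charge. The reaction is `CC(=O)OC[C@@H:7](C)[C:4](=O)[N:1]=[N+:6]=[N-:5]>>CC(=O)OC[C@@H:7](C)[N:1]=[C:4]=O.[N:6]#[N:5]`.

Comparing the two sides of the arrow gives the bond changes. C7 is bonded to C4 on the left and to N1 on the right, so C7 moves one atom along the chain: C7-N1 forms and C7-C4 breaks. N1-N6 breaks as well, and N6 departs with N5 as dinitrogen, a separate molecule. The bond N6-N5 is drawn double in the azide and triple in dinitrogen. C4-N1 rises to a double bond, and C4, still bearing its oxygen, becomes the central carbon of an isocyanate. N1 has two neighbours on each side of the arrow: C4 and N6 on the left, C4 and C7 on the right. C4 has three neighbours on the left and two on the right. The hydrogen, the methyl group and the methylene group stay on C7, and no bond of the ester group changes. The stereocentre keeps its drawn spatial arrangement, with N1 in the place of C4. Both formal charges are gone on the right, where every atom of the two products is drawn neutral.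

Each number in a solvent rests on single points at the gas-phase geometries, in electronic energy at B3LYP-D3(BJ)/def2-SVP, and is set against the gas phase; the barrier is counted from the minimum at the reactant end of the path; up to 0.5 kcal/mol counts as about the same. The calculation gives this step a barrier of 34.9 kcal/mol in the gas phase. For acetonitrile, the conductor-like model lowers the barrier by 1.1 kcal/mol; SMD lowers it by 0.4 kcal/mol: the second counts as about the same as in the gas phase. For toluene, the conductor-like model lowers the barrier by 0.6 kcal/mol; SMD leaves it unchanged to the tenth of a kcal/mol: the second counts as about the same as in the gas phase. Between the two solvents in the conductor-like model the barrier differs by 0.5 kcal/mol, which counts as about the same. The charges are IAO charges. The labelled atoms are C7, C4, N1, N6 and N5 of the acyl azide as drawn: at them C7-N1 forms, C7-C4 and N1-N6 break, C4-N1 rises to a double bond and N6-N5 rises to a triple bond. The labelled atoms bear 0.43 e less charge, whatever its sign, at the transition state than at the reactant end of the path. In every 100 steps computed alike whose labelled atoms bear over 0.10 e less charge, signs aside, at the transition state, acetonitrile in the conductor-like model lowers the barrier in 31, raises it in 33 and leaves it about the same in 36: this step belongs to the 31 with the lower barrier; in SMD acetonitrile leaves this step's barrier about the same. B3LYP-D3(BJ)/def2-SVP puts this step's gas-phase barrier too high: on the same geometries ωB97M-V/def2-TZVP gives 26.7 kcal/mol.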